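The forecaster's first thought on seeing `N#Cc1ccc([C@H:3]2[CH:8]=[CH:9][CH2:5][S@@:7](=O)[O:4]2)cc1>>N#Cc1ccc(/[CH:3]=[CH:8]/[CH:9]=[CH2:5])cc1.O=[S:7]=[O:4]` was that the two ring bonds that break should be unequal partners. As drawn, from left to right, this step is a retro-hetero-Diels-Alder loss of sulfur dioxide from a sultine to a diene. What can be read off the drawing before anything is calculated? The ring on the left has six atoms: C3, C8, C9, C5, S7 and O4. C3 carries the aryl ring with its cyano group, C8 and C9 share the double bond, and S7 bears a second oxygen outside the ring. Two bonds break, C3-O4 and C5-S7. On the right, C8-C3 and C5-C9 have each risen to a double bond, C9-C8 has dropped to a single bond, and O4-S7 has risen to a double bond in sulfur dioxide.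

What has to be known about the two breaking bonds? The forecaster reasoned that loosening C3-O4 should give C3 benzylic character that the aryl ring could spread out. The cyano group was thought to damp this only slightly. The forecaster concluded that C3-O4 should stretch earlier and further. It judged C5-S7 to be long and weak by nature, and it reasoned that this bond should still trail in relative stretch. The forecaster expected a definite length for each bond at the transition state on this reasoning.

And what would decide the height of the barrier? The forecaster argued that the cyclic six-electron array and sulfur dioxide as a good leaving group should lower it. The aryl group at C3 was thought to help further. Where would the transition state sit? The forecaster reasoned that the reaction should be only mildly exothermic; it concluded that the transition state should be central.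

Each of these claims needs its own number. Begin with the sulfur end of the ring: what length does the bond to carbon start from? The optimised reactant has C5-S7 measuring 1.85 Å at the reactant end of the path. And once the path reaches its saddle? The calculation places there C5-S7 measuring 2.19 Å at the transition state. The forecast of 2.40 Å for C5-S7 was 0.21 Å too long.

What about the carbon-oxygen bond? This end of the ring begins with C3-O4 measuring 1.45 Å at the reactant end of the path, and the next structure to inspect shows C3-O4 measuring 1.96 Å at the transition state. The forecast of 2.10 Å for C3-O4 was 0.14 Å too long, which counts as a hit.

How much does reaching that geometry cost? An energy needs its terms fixed first: unless something else is named, an energy here is an electronic energy at ωB97X-D/def2-TZVP on geometries from B3LYP-D3(BJ)/def2-SVP in the gas phase, and a barrier is counted from the reactant at its lowest located minimum. The calculation arrives at a barrier of 19.4 kcal/mol in electronic energy above the reactant at its lowest located minimum at ωB97X-D/def2-TZVP//B3LYP-D3(BJ)/def2-SVP in the gas phase. The blind forecast of 27.0 kcal/mol for the barrier in electronic energy above the reactant at its lowest located minimum at ωB97X-D/def2-TZVP//B3LYP-D3(BJ)/def2-SVP in the gas phase was 7.6 kcal/mol too high.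

Is there a stopping place on the way up? The path runs in one stage.

That leaves the place of the transition state between the two ends of the path. Charges and bond orders can speak to it, once they are defined: the charges are IAO charges and the bond orders are of Wiberg's kind, in the IAO basis, at B3LYP-D3(BJ)/def2-SVP. Which charges belong to the departing fragment? The reactant has O4 with a charge of -0.57 e at the reactant end of the path and S7 with a charge of 1.26 e. The transition state has O4 with a charge of -0.69 e at the transition state and S7 with a charge of 1.28 e.

And the bonds themselves? The two that break appear as C5-S7 with a bond order of 0.47 and C3-O4 with a bond order of 0.41. The carbon chain shows C5-C9 with a bond order of 1.31, C8-C3 with a bond order of 1.31 and C9-C8 with a bond order of 1.53. The sulfur-oxygen link shows O4-S7 with a bond order of 1.07.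

How far is that on each breaking bond's own scale? C5-S7 stands at 46% of its change in bond order, and C3-O4 stands at 56% of its change in bond order. On average the two breaking bonds stand at 51% of their change in bond order. The same two bonds carry a synchronicity of 0.90 at the transition state. The blind forecast that the transition state would be central holds: the transition state is central.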